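The bonds to be made and broken can be read from the drawn reaction, `C[Si](C)(C)O/[C:9](=[CH:7]/[O:4][C:1](C)=O)[C:5](C)=[O:8]>>C[Si](C)(C)O/[C:9]([CH:7]=[O:4])=[C:5](\C)[O:8][C:1](C)=O`: O8-C1 forms and O4-C1 breaks. The step drawn here, read from left to right, is a 1,5-shift of an acyl group between the two oxygens of an enol ester of a 1,3-dicarbonyl compound. On the left, C1 is the carbonyl carbon of an acetyl group, and this group is attached through O4 to C7. C7 is joined by a double bond to C9, which carries the trimethylsilyloxy group, and C9 is joined by a single bond to C5, which carries a methyl group and the carbonyl oxygen O8. The chain of O4, C7, C9, C5 and O8 links the oxygen that holds the acetyl group to the oxygen that receives it. On the right, the acetyl group stands on O8, C7 is an aldehyde carbon, and C5 and C9 share the double bond. The drawn bonds of the chain change as well: C7-O4 rises to a double bond, C5-C9 rises to a double bond, O8-C5 drops to a single bond and C9-C7 drops to a single bond. The trimethylsilyloxy group stays on C9 in the drawing, and the methyl group stays on C5.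

For the numbers along the way, barriers are counted from the minimum at the reactant end of the path; unless something else is named they are given in electronic energy, in the gas phase, at B3LYP-D3(BJ)/def2-SVP. By bond order is meant the Wiberg bond order in the IAO basis. The atom to follow is C1, with its distances to O8 and O4. 2% into the stretch of the path in which the bonds change, the electronic energy at B3LYP-D3(BJ)/def2-SVP in the gas phase stands at 3.5 kcal/mol above the minimum at the reactant end of the path; O8-C1 is 2.33 Å long (bond order 0.06), O4-C1 is 1.41 Å long (0.93).

How high is the barrier that C1 has to pass on its way from O4 to O8? The calculation finds a 15.8 kcal/mol barrier in electronic energy above the minimum at the reactant end of the path at B3LYP-D3(BJ)/def2-SVP in the gas phase. Beside it stands a 17.9 kcal/mol barrier in electronic energy above the minimum at the reactant end of the path at ωB97M-V/def2-TZVP//B3LYP-D3(BJ)/def2-SVP in the gas phase. Where does the transition state lie on this path? The transition state lies at 50% of the stretch of the path in which the bonds change. Do O4-C1 and O8-C1 change one after the other or as a pair? Along the path O4-C1 and O8-C1 change together. Along the path the bonds change in one stage.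

Beyond the transition state, C1 is looked at once more, with O8 and O4 beside it. 74% into the stretch of the path in which the bonds change, the electronic energy at B3LYP-D3(BJ)/def2-SVP in the gas phase stands at 8.7 kcal/mol above the minimum at the reactant end of the path; O8-C1 is 1.47 Å long (bond order 0.82), O4-C1 is 2.07 Å long (0.16). At 74% of that stretch the path is not yet at its end: the energy there lies 8.9 kcal/mol above the minimum at the product end of the path. The step comes with a reaction energy in electronic energy between the minima at the two ends of the path at B3LYP-D3(BJ)/def2-SVP in the gas phase that comes to -0.2 kcal/mol.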